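The case concerns two cycloadditions that share one skeleton, and the structures already say a good deal. The parent is `C/[N+:8]([CH2-:4])=[CH:7]\c1ccccc1.C[C:9]#[CH:6]>>C[N:8]1[CH2:4][C:9](C)=[CH:6][C@H:7]1c1ccccc1`, and its partner is `C/[N+:8]([CH2-:4])=[CH:7]\c1ccc([N+](=O)[O-])cc1.C[C:9]#[CH:6]>>C[N:8]1[CH2:4][C:9](C)=[CH:6][C@H:7]1c1ccc([N+](=O)[O-])cc1`. In both, the ylide carries a methyl group on N8, a bare methylene end at C4 and an aryl ring on C7, while propyne brings a methyl group on C9 and a hydrogen on C6. Two bonds form, C4-C9 and C7-C6, and the product holds a ring of five atoms. C7-N8 drops to a single bond, and C6-C9 is drawn triple on one side and double on the other.

The one change is a nitro group at the para position of the aryl ring. The ring is attached to C7, an atom that gains a bond. The nitro group stands across the ring from that attachment.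

From the structures the forecaster expected the nitro group to pull electron density out of the ylide through the ring and to spread its negative charge as far as the nitro oxygens. That spreading should stabilise the separated reactant more than the transition state because C7 would be rehybridising there and its conjugation with the ring would be switched off. The forecaster reasoned that the phenyl member would enjoy no such stabilisation and would have less to pay to reach the transition state. It expected the phenyl member to have the lower barrier, and it guessed a size for the gap.

Energies are given in electronic energy at ωB97M-V/def2-TZVP//B3LYP-D3(BJ)/def2-SVP in the gas phase and a barrier is counted from the separated molecules, unless something else is named. The blind forecast that the phenyl member would have the lower barrier holds: the barrier in electronic energy above the separated molecules at ωB97M-V/def2-TZVP//B3LYP-D3(BJ)/def2-SVP in the gas phase for the phenyl member, 1.1 kcal/mol, is lower than that for the 4-nitrophenyl member, 2.7 kcal/mol. As to the size of the difference, the blind forecast of 1.5 kcal/mol for the gap by which the phenyl member would lie below the other, both barriers taken in electronic energy above the separated molecules at ωB97M-V/def2-TZVP//B3LYP-D3(BJ)/def2-SVP in the gas phase, came out 0.1 kcal/mol too small, which counts as a hit. Read from one member to the other, the barrier in electronic energy above the separated molecules at ωB97M-V/def2-TZVP//B3LYP-D3(BJ)/def2-SVP in the gas phase of the 4-nitrophenyl member lies 1.6 kcal/mol above that of the phenyl member.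

Next come the transition states. The nitro-bearing ring hangs on C7. The bonds to ask about are C7-C6 and then C4-C9. By bond order is meant the Wiberg bond order in the IAO basis, at B3LYP-D3(BJ)/def2-SVP. At the transition state of the phenyl member, C4-C9 and C7-C6 are about equally far along, and C4-C9 and C7-C6 are about equally far along at the transition state of the 4-nitrophenyl member. Across the pair, the two members are about the same in the mean share of their change in bond order that the two forming bonds have made, the share of its change in bond order that C7-C6 has made, the share of its change in bond order that C4-C9 has made and the synchronicity, all at the transition state. On the position of the saddle point along the path, the transition state is early in both members.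

The step ends at the five-membered ring, where the reaction energy in electronic energy between the separate, relaxed molecules of the two sides at ωB97M-V/def2-TZVP//B3LYP-D3(BJ)/def2-SVP in the gas phase for the 4-nitrophenyl member, -85.9 kcal/mol, is higher than that for the phenyl member, -87.8 kcal/mol. At the geometry's own level, the barrier in electronic energy above the separated molecules at B3LYP-D3(BJ)/def2-SVP in the gas phase for the 4-nitrophenyl member, 1.4 kcal/mol, is higher than that for the phenyl member, -0.3 kcal/mol.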